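Which bonds change in the step `CC[C:5]#[N+:1][CH2-:6].C[C:4]([N+](=O)[O-])=[CH2:3]>>CC[C:5]1=[N:1][CH2:6][CH2:3][C@@:4]1(C)[N+](=O)[O-]`, and where does its barrier stand between two kinds of calculation, among the steps of its class, and for a next step of that class?

As drawn, from left to right, this step is a 1,3-dipolar cycloaddition of a nitrile ylide to an alkene.

Two bonds have to be made, C5-C4 and C6-C3, and no bond has to be broken outright. C4-C3 drops to a single bond, which uses up the one carbon-carbon double bond of the alkene. The carbon-nitrogen triple bond of the ylide stands as a double bond in the product.

The ylide is a chain of three heavy atoms with an ethyl group at one end. C5 carries that ethyl group and is triply bonded to N1, which bears the formal positive charge. N1 is singly bonded to C6, a methylene end with the formal negative charge. The alkene has two unlike ends: C3 is a bare methylene, and C4 carries a methyl group and a nitro group. The nitro group has its own pair of formal charges, on nitrogen and oxygen, and none of its bonds changes. The labels pair the ends of the two molecules: C5, with the ethyl group, meets C4, with its two substituents, and the methylene C6 meets the methylene C3.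

New in the product is a ring of five atoms, C5, N1, C6, C3 and C4, with a carbon-nitrogen double bond inside it. The formal charges of the ylide are gone. C4 now bears no double bond, holds the methyl and nitro groups beside its two ring bonds, and is drawn as a stereocentre of one configuration.

Both barriers are electronic energies in the gas phase, counted from the complex of the two partners, on geometries from B3LYP-D3(BJ)/def2-SVP.

The barriers here count from the complex to which the two molecules first bind: at M06-2X/def2-TZVP it lies 6.3 kcal/mol below them, and from them the barrier would read -2.1 kcal/mol, a negative number.

4.2 kcal/mol at M06-2X/def2-TZVP, 4.6 kcal/mol at ωB97M-V/def2-TZVP: this step's barrier moves by +0.4 kcal/mol between the two.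

Eight of ten of the 193 steps of its class computed alike show a move between -0.3 kcal/mol and +0.5 kcal/mol, with a median of 0.0 kcal/mol: this step lies inside that span.

Between M06-2X/def2-TZVP and ωB97M-V/def2-TZVP the class's median move is small, 0.0 kcal/mol: on a next step of this class computed alike it is the allowance that counts: 0.5 kcal/mol around the barrier at M06-2X/def2-TZVP with the median added, as in eight of ten or more of these steps.

For this step too the sum came within the allowance: 4.2 kcal/mol, 0.4 kcal/mol from its barrier at ωB97M-V/def2-TZVP; with nothing added the two barriers lie 0.4 kcal/mol apart; this step is itself among the 193 steps counted.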